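`C[C@@:5]12CC[C@@H:9]([CH:8]=[N:2]1)[N:6]=[N:3]2>>C[C:5]1=[N:2][CH:8]=[CH:9]CC1.[N:6]#[N:3]`

`CS[C@H]1C[C@H:9]2[CH:8]=[N:2][C@:5]1(C)[N:3]=[N:6]2>>CS[C@H]1C[CH:9]=[CH:8][N:2]=[C:5]1C.[N:6]#[N:3]`

As drawn, from left to right, either reaction is a retro-Diels-Alder loss of dinitrogen from the bridged adduct of an azine and an alkene or allene.

The hydrogen member and the methylthio member share one core. Each reactant is a bridged ring system with three bridges of two atoms each. The bridgeheads are C5, which carries a methyl group, and C9. One bridge is N2 and C8, joined by a double bond, with N2 on C5 and C8 on C9. The second is N3 and N6, also joined by a double bond, with N3 on C5 and N6 on C9. The third is a chain of two ring carbons without labels.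

In both members two bonds break, C5-N3 and N6-C9, and none forms between atoms that were apart. N3-N6 becomes the triple bond of dinitrogen. In the ring left behind, C5-N2 rises to a double bond, C9-C8 rises to a double bond, and C8-N2 drops to a single bond.

The one change lies on the chain of two carbons. In the hydrogen member both are methylene carbons. In the methylthio member, the chain carbon bonded to C5 carries a methylthio group in place of one hydrogen. That carbon neither gains nor loses a bond; it stands next to C5, and two bonds from C9.

The products of each member are dinitrogen and a six-membered ring with one nitrogen in it. That ring carries the methyl group, and the methylthio member's ring also keeps its methylthio group.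

The barriers are given in electronic energy, in the gas phase; one set of geometries, from B3LYP-D3(BJ)/def2-SVP, serves both levels; gaps of 1.0 kcal/mol or less are left uncalled; the zero of both barriers is the reactant at its lowest located minimum. At B3LYP-D3(BJ)/def2-SVP one finds a barrier of 7.1 kcal/mol for the hydrogen member and of 6.0 kcal/mol for the methylthio member; between the two lies a gap of 1.1 kcal/mol, the methylthio member being the lower. The hydrogen member's barrier stands at 10.8 kcal/mol and the methylthio member's at 9.4 kcal/mol at ωB97M-V/def2-TZVP; the gap is 1.4 kcal/mol, and the lower barrier is the methylthio member's. The barriers move by +3.7 kcal/mol for the hydrogen member and by +3.4 kcal/mol for the methylthio member between B3LYP-D3(BJ)/def2-SVP and ωB97M-V/def2-TZVP; the methylthio member's barrier less the hydrogen member's makes a gap of -1.1 kcal/mol before the change and of -1.4 kcal/mol after, a move of 0.3 kcal/mol. For the 416 pairs counted in this class, which 385 reactions make up, a gap moves by 0.2 kcal/mol in the median where a barrier moves by 3.4 kcal/mol (sizes alone), and by 0.4 kcal/mol or less in eight pairs of ten; of the 71 pairs with a called gap at B3LYP-D3(BJ)/def2-SVP the order is the same at ωB97M-V/def2-TZVP for 56, the other way round for none and too close to call for 15; the class's count takes in this pair too. With a further pair of the class in view, the gap at B3LYP-D3(BJ)/def2-SVP carries over to ωB97M-V/def2-TZVP as it is, within 0.4 kcal/mol in eight cases of ten; the barriers themselves move at least twice as far: 3.4 kcal/mol in the median against 0.2 kcal/mol; the 0.4 kcal/mol comes from the spread of the gaps' moves and says nothing of the error of either level. Here the gap moves by 0.3 kcal/mol, which is within the allowance of 0.4 kcal/mol; the pair's order holds: the methylthio member has the lower barrier at B3LYP-D3(BJ)/def2-SVP and at ωB97M-V/def2-TZVP.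

How often such an estimate holds was counted on some computed cases of the class; for further cases it may hold less often.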